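The question is how high the barrier of this step stands and how long the new bonds are at the transition state.

The drawn reaction is `c1c(ccnc1)C(/[CH:8]=[CH:4]/c1c([nH]c2ccccc12)C)=O.[CH:7]1=[CH:9][CH:5]=[CH:6]C1.c1(NC(=S)Nc2cc(C(F)(F)F)cc(c2)C(F)(F)F)cc(cc(c1)C(F)(F)F)C(F)(F)F>>c1nccc(c1)C(=O)[C@@H:8]1[C@H:7]2[CH:9]=[CH:5][C@@H:6]([C@H:4]1c1c3ccccc3[nH]c1C)C2.N(C(Nc1cc(cc(c1)C(F)(F)F)C(F)(F)F)=S)c1cc(C(F)(F)F)cc(C(F)(F)F)c1`. In kind, the step is a Diels-Alder reaction of an unsaturated carbonyl compound with a thiourea beside it. In the substrate, C4 carries the indole ring with its methyl group, and C8 carries the carbonyl group, whose other side bears the pyridine ring. In the cyclopentadiene, C6-C5 and C9-C7 are the double bonds, C5-C9 joins them, and a methylene group links C6 to C7. Between the two sides, C4-C6 and C8-C7 form, C4-C8, C6-C5 and C9-C7 each drop to a single bond, and C5-C9 becomes double. The diaryl thiourea stands unchanged on both sides.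

The forecaster had the structures, the changing bonds, the method and the questions, and no number. The forecaster reasoned that the acyl group would make C4 the electrophilic end of the alkene. It concluded that C4-C6 should be the shorter of the new bonds at the saddle point. The forecaster argued that the indolyl donor on C4 would moderate this, so it expected a clear but not extreme difference between the two lengths. The forecaster judged that lost conjugation at C4 should add to the barrier of a simple enone with cyclopentadiene. It reasoned that the diaryl thiourea would bind the ketone oxygen or the pyridine nitrogen. The forecaster thought that this activation should remove a similar amount in the gas phase. It concluded that the two effects would roughly offset.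

A neural network potential named OrbMol v2 produced both geometries and energies. The potential approximates ωB97M-V with def2-TZVPD. Geometries and energies both include a correction from a small network taught on related steps at the potential's target DFT level. Barriers count from the minimum on the reactant side, in gas-phase electronic energy; at the reactant end the molecules lie together as a single complex. The step shows an activation barrier of 18.9 kcal/mol. The blind guess of 16.0 kcal/mol for the barrier ended up 2.9 kcal/mol too low. For the whole step the calculation adds an energy change of -17.5 kcal/mol from start to end of the path, with the products together as one complex. The start is one located arrangement of the partners, in one conformer, which need not be the lowest.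

Now the bonding at the saddle point. GFN2-xTB gave the Wiberg bond orders. The alkene part shows C4-C8 with a bond order of 1.32 at the saddle. The cyclopentadiene part shows C6-C5 with a bond order of 1.39, C5-C9 with a bond order of 1.37 and C9-C7 with a bond order of 1.55. The new bonds appear as C4-C6 with a bond order of 0.42 and C8-C7 with a bond order of 0.16.

Next come the lengths. The product has C4-C6 measuring 1.57 Å at the end of the path and C8-C7 measuring 1.58 Å at the product end of the path. The computed saddle point shows a C4-C6 length of 1.99 Å. The guess of 2.15 Å for C4-C6 proved 0.16 Å too long. The partner bond appears as C8-C7 measuring 2.54 Å at the saddle point. The forecast of 2.55 Å for C8-C7 ended up 0.01 Å too long. A hydrogen bond that is not drawn joins a hydrogen on nitrogen of the diaryl thiourea to a carbonyl oxygen at all three points. The carbonyl group on the alkene lies away from the diene (exo), and the other approach is not told here.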